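The dimethoxymethyl member is drawn as `COC(OC)/[CH:7]=[CH:1]/[CH2:3][CH2:5]/[CH:4]=[CH:6]/C>>COC(OC)[C@@H:7]([C@H:6](C)[CH:4]=[CH2:5])[CH:1]=[CH2:3]` and the carbamoyl member as `C/[CH:6]=[CH:4]/[CH2:5][CH2:3]/[CH:1]=[CH:7]/C(N)=O>>C[C@@H:6]([CH:4]=[CH2:5])[C@@H:7](C(N)=O)[CH:1]=[CH2:3]`. One class holds both reactions shown: taken from left to right as drawn, either one is a Cope rearrangement.

The single change between the two structures is the group on C7: a dimethoxymethyl group in the dimethoxymethyl member, a carbamoyl group in the carbamoyl member. On the left-hand side of each reaction stands one open chain with two carbon-carbon double bonds, C6-C4 and C1-C7, separated by the two methylene carbons C5 and C3; C6 carries a methyl group and C7 carries the varied group. The right-hand side is again one molecule, with a vinyl group on C6 and another on C7. In both members the bond C6-C7 is new on the right-hand side and C5-C3 is gone. C4-C5 rises to a double bond, as does C3-C1, and C6-C4 and C1-C7 each drop to a single bond. On the left-hand side the varied group sits directly on C7, an atom of the double bond C1-C7. On the right-hand side it sits on that same C7, which now also carries the new bond to C6. The varied group is therefore on an atom whose bonds change, and no bond inside the group changes.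

Reactants and products keep their gas-phase structures, and the solvent model is applied to these in a single-point calculation; right-hand side less left-hand side, taken between the reactant and the product, each at its lowest located minimum: that is either member's reaction energy; a difference of 1.0 kcal/mol or less is too close to call; above that, the lower reaction energy is the more negative or less positive one; the reaction energies compared are electronic ones, from the single level B3LYP-D3(BJ)/def2-SVP. For the reaction energy in the gas phase the calculation returns 4.1 kcal/mol for the dimethoxymethyl member and 4.8 kcal/mol for the carbamoyl member, 0.7 kcal/mol from each other: no lower member is named. The dimethoxymethyl member's reaction energy in a conductor-like polarizable continuum model of toluene amounts to 4.1 kcal/mol, the carbamoyl member's to 5.8 kcal/mol: a difference of 1.7 kcal/mol, and the dimethoxymethyl member lies lower. The difference, the carbamoyl member's reaction energy less the dimethoxymethyl member's, is itself a reaction energy: that of a formal exchange, the carbamoyl member's reaction run forwards and the dimethoxymethyl member's run backwards. Between the gas phase and the conductor-like model of toluene the shifts in reaction energy are 0.0 kcal/mol for the dimethoxymethyl member, +1.0 kcal/mol for the carbamoyl member; the difference reads +0.7 kcal/mol in the gas phase and +1.7 kcal/mol in the conductor-like model of toluene and so changes by 1.0 kcal/mol. The count for this class covers 218 pairs built from 172 reactions: by size, reaction energies shift by 0.1 kcal/mol in the median and differences change by 0.2 kcal/mol; eight in ten differences change by no more than 0.4 kcal/mol; ranking is possible in the gas phase for 157 pairs: in the conductor-like model of toluene the ranking comes out the same in 153, opposite in none, too close to call in 4; this pair was itself counted. In the case of one more pair from this class, the difference in the gas phase is kept as the estimate in the conductor-like model of toluene, with 0.4 kcal/mol either way covering eight cases out of ten; of the 157 ranked pairs the ranking survives in 153; in this class one reaction energy alone shifts no more than a difference changes: 0.1 kcal/mol against 0.2 kcal/mol in the median; agreement between the two settings is counted; the accuracy of the continuum model is a separate matter. This pair's own difference changes by 1.0 kcal/mol between the two settings, outside the rule's 0.4 kcal/mol; in the gas phase no lower member can be named, while in the conductor-like model of toluene the dimethoxymethyl member lies lower.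

How often such an estimate holds was counted on some computed cases of the class; for further cases it may hold less often.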